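The forecaster saw the two structures, the bonds that change, the level and the medium, and it saw no number of the calculation. The reaction as drawn is `C[C:5](=O)[C@@H:2](C)[C:3](O)=[CH2:8]>>C[C:5](=O)[CH2:8]/[C:3](O)=[CH:2]\C`.

What do the structures show? In the reactant, C2 carries a methyl group, the acetyl carbon C5 and the enol carbon C3. C3 bears the hydroxyl group and a double bond to the terminal methylene carbon C8. In the product, C5 stands on C8, and C2 keeps its methyl group and its hydrogen. C5-C8 forms and C2-C5 breaks. C2-C3 rises to a double bond and C3-C8 drops to a single bond. So the acetyl carbon moves from one end of the three-carbon unit C2, C3, C8 to the other. The oxygen stays on C3 and no hydrogen moves.

How high should the barrier to such a shift be? The forecaster reasoned that a plain alkyl group would face a very high barrier here. It reasoned that such a group would have to bridge both ends at once with a single orbital. The forecaster thought an acyl group would do this better because its carbonyl pi system could reach both ends of the enol unit. The forecaster pictured a bridged transition state with C5 above the middle of the three carbons. Even so the forecaster judged the shift demanding and expected a barrier above those of bond rotations and tautomerizations.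

Where on the path should the transition state lie? The forecaster reasoned that the product would be somewhat more stable. It argued that the double bond would become more substituted and that the acetyl group would move from a tertiary carbon to a primary one. The forecaster concluded that a moderately favourable step with a bridged geometry would have a nearly symmetric transition state. It concluded that this transition state would be central. The forecaster expected both bonds to be stretched and the breaking C2-C5 bond to be shorter than the forming C5-C8 bond.

How high is the climb? For the numbers from here on, the level is B3LYP-D3(BJ)/def2-SVP in the gas phase and the energies are given in electronic energy, unless something else is named; a barrier is counted from the minimum at the reactant end of the path. The calculation gives the shift a barrier of 52.3 kcal/mol in electronic energy above the minimum at the reactant end of the path at B3LYP-D3(BJ)/def2-SVP in the gas phase. The blind forecast of 45.0 kcal/mol for the barrier in electronic energy above the minimum at the reactant end of the path at B3LYP-D3(BJ)/def2-SVP in the gas phase lies 7.3 kcal/mol under the calculated value.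

And the balance between the two ends? The complete step comes with a -3.2 kcal/mol reaction energy in electronic energy between the minima at the two ends of the path at B3LYP-D3(BJ)/def2-SVP in the gas phase. Does anything stop on the way from one end to the other? Along the path the bonds change in one stage.

How far do the two bonds stretch? The reactant structure has a C2-C5 distance of 1.55 Å at the reactant end of the path, and the optimised transition state has a C2-C5 distance of 2.06 Å at the transition state. The forecast of 2.15 Å for C2-C5 is 0.09 Å longer than the calculated value and counts as a hit. On the other side, the product structure has a C5-C8 distance of 1.53 Å at the product end of the path. The transition state has a C5-C8 distance of 2.05 Å at the transition state. The forecast of 2.25 Å for C5-C8 is 0.20 Å longer than the calculated value. C5-C8 at the transition state, 2.05 Å, and C2-C5, 2.06 Å, are about the same.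

What happens on the three carbons that trade partners? Two further measures speak to this, and by bond order is meant the Wiberg bond order in the IAO basis, by charge the IAO charge. The acetyl carbon starts with a charge of 0.39 e on C5 at the reactant end of the path and then shows a charge of 0.38 e on C5 at the transition state. The carbon that lets it go starts with a charge of -0.16 e on C2 at the reactant end of the path and then shows a charge of -0.26 e on C2 at the transition state. The carbon that receives it starts with a charge of -0.37 e on C8 at the reactant end of the path and then shows a charge of -0.41 e on C8 at the transition state.

How far have the bonds come at the saddle point? The two bonds to the migrating carbon appear as C5-C8 with a bond order of 0.43 and C2-C5 with a bond order of 0.43. Within the three-carbon unit stand C2-C3 with a bond order of 1.22 and C3-C8 with a bond order of 1.26. C5-C8 has covered 44% of the way to its product bond order, and C2-C5 has covered 56% of the way to its product bond order. The two forming and breaking bonds have made 50% of their change in bond order on average, with a synchronicity of 0.88 at the transition state. The blind forecast that the transition state would be central holds: this is a central transition state.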